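`C[C:8]1(C)[CH:9]=[C:3](c2ncco2)[CH:7]=[CH:1][S:2]1`

One group is all we change, the substituent on C3: oxazol-2-yl in one member, 3,5-difluorophenyl in the other. Let us put the oxazol-2-yl member on the board with its labels, reactant and product: `C[C:8]1(C)[CH:9]=[C:3](c2ncco2)[CH:7]=[CH:1][S:2]1>>C[C:8](C)=[CH:9]/[C:3](c1ncco1)=[CH:7]\[CH:1]=[S:2]`. Beside it goes the reactant of the other member, `C[C:8]1(C)[CH:9]=[C:3](c2cc(F)cc(F)c2)[CH:7]=[CH:1][S:2]1`, which opens in the same way.

Each reactant has a six-membered ring with one sulfur in it. Walking round the ring, we pass S2, C1, C7, C3, C9 and C8, and C8 carries two methyl groups. One bond breaks: S2-C8. The ring becomes an open chain, and the drawing redistributes the rest. S2-C1 rises to a double bond, C8-C9 rises to a double bond and C3-C7 rises to a double bond. C9-C3 drops to a single bond and C7-C1 drops to a single bond.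

Now, where does our group sit? Neither S2 nor C8 carries it. C9 lies between C3 and C8, so the group stands further off from the bond that breaks, on an atom that keeps all its neighbours. Still, C3 stands between two bonds whose drawing changes.

That leaves us some open questions. Does a group at that distance touch the barrier at all? Where on the path does each saddle point stand? What charge sits on the two ends of the breaking bond? And where does the step end?

We fix the terms for the energies: the level is ωB97M-V/def2-TZVP//B3LYP-D3(BJ)/def2-SVP in the gas phase, the energies are given in electronic energy and a barrier is counted from the reactant at its lowest located minimum, unless something else is named. For the ring opening itself, going from the 3,5-difluorophenyl member to the oxazol-2-yl member raises the barrier in electronic energy above the reactant at its lowest located minimum at ωB97M-V/def2-TZVP//B3LYP-D3(BJ)/def2-SVP in the gas phase by 1.2 kcal/mol, from 30.2 kcal/mol to 31.4 kcal/mol.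

Let us look at each saddle point in turn. Charges are IAO charges and bond orders are Wiberg bond orders in the IAO basis, at B3LYP-D3(BJ)/def2-SVP. We start from the one bond that breaks, S2-C8, and ask where on the path the two structures stand. The transition state is late in both members.

Next come the two atoms at the ends of that bond, and the charge each one carries. The two members are about the same in the charge on S2 and the charge on C8, all at the transition state.

We move on to the open chain at the end of the path. The reaction energy in electronic energy between the reactant and the product, each at its lowest located minimum at ωB97M-V/def2-TZVP//B3LYP-D3(BJ)/def2-SVP in the gas phase for the oxazol-2-yl member, 19.2 kcal/mol, is higher than that for the 3,5-difluorophenyl member, 18.0 kcal/mol.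

We finish with the two barriers once more, from the level of the geometries: the barrier in electronic energy above the reactant at its lowest located minimum at B3LYP-D3(BJ)/def2-SVP in the gas phase for the 3,5-difluorophenyl member, 21.6 kcal/mol, and that for the oxazol-2-yl member, 22.5 kcal/mol, are about the same.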